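`Cl[C:6](=[CH2:2])[CH:8]=[O:3].C1C[CH:9]=[CH:1]O1>>Cl[C:6]1=[CH:8][O:3][C@@H:9]2CCO[C@@H:1]2[CH2:2]1`

`Br[C:6](=[CH2:2])[CH:8]=[O:3].C1C[CH:9]=[CH:1]O1>>Br[C:6]1=[CH:8][O:3][C@H:9]2CCO[C@H:1]2[CH2:2]1`

Taken from left to right as drawn, the one reaction is a hetero-Diels-Alder reaction of a heterodiene with an alkene and so is the other.

The chloro member and the bromo member share the same alkene on the left-hand side, `[CH:9]1=[CH:1]OCC1`, a five-membered ring with one oxygen. Its double bond joins C9 to C1, and C1 carries the ring oxygen. Beside it stands `Cl[C:6](=[CH2:2])[CH:8]=[O:3]` in the chloro member and `Br[C:6](=[CH2:2])[CH:8]=[O:3]` in the bromo member: the methylene carbon C2 is double-bonded to C6, C6 is bonded to the aldehyde carbon C8, and C8 is double-bonded to O3. The right-hand side of each member is a single molecule with two rings: a new six-membered ring of C1, C2, C6, C8, O3 and C9, fused to the five-membered ring along C1-C9. Two bonds stand there that the left-hand side lacks: C2-C1 forms, and O3-C9 forms. Three double bonds are gone: C2-C6 drops to a single bond, C8-O3 drops to a single bond, and C1-C9 drops to a single bond. C6-C8 rises to a double bond. The one group changed is the halogen: chlorine in the chloro member, bromine in the bromo member. On each side it sits directly on C6, one of the atoms whose bonds change, and C6 lies next to C2, which carries a new bond.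

A reaction energy is, for both members, the difference between the separate, relaxed molecules of the two sides, left-hand side subtracted from right-hand side; the structures of reactants and products were optimised once, in the gas phase, and both media use them; the four reaction energies are electronic energies, computed at B3LYP-D3(BJ)/def2-SVP; which member has the lower, that is the more negative, reaction energy is said only for differences above 1.0 kcal/mol.

In the gas phase, -31.8 kcal/mol is computed as the reaction energy of the chloro member, -32.1 kcal/mol as that of the bromo member; with a difference of 0.3 kcal/mol no lower member is named.

In a conductor-like polarizable continuum model of acetonitrile the reaction energy of the chloro member is -30.8 kcal/mol and that of the bromo member -29.4 kcal/mol; the chloro member's reaction energy is the lower of the two, by 1.4 kcal/mol.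

The difference, the bromo member's reaction energy less the chloro member's, is itself a reaction energy: that of a formal exchange, the bromo member's reaction run forwards and the chloro member's run backwards.

On going from the gas phase to the conductor-like model of acetonitrile the reaction energy of the chloro member shifts by +1.0 kcal/mol, the one of the bromo member by +2.7 kcal/mol; the difference was -0.3 kcal/mol and becomes +1.4 kcal/mol: a change of 1.7 kcal/mol.

For 112 pairs from 141 reactions of the class, a pair's difference changes by a median of 0.6 kcal/mol, against 2.4 kcal/mol for a reaction energy alone, both as sizes; in eight pairs out of ten the change is 1.3 kcal/mol or less; ranking is possible in the gas phase for 76 pairs: in the conductor-like model of acetonitrile the ranking comes out the same in 73, opposite in none, too close to call in 3; this pair was itself counted.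

If a further pair from the class is to be judged, take the difference in the conductor-like model of acetonitrile to be its value in the gas phase: within 1.3 kcal/mol of that value eight times out of ten; the ranking is kept in 73 of 76 ranked pairs; one reaction energy alone shifts by 2.4 kcal/mol in the median, at least double the 0.6 kcal/mol of a difference; the counts compare one setting with the other and give no verdict on the continuum model.

Held against that rule, this pair's difference changes by 1.7 kcal/mol, outside the rule's 1.3 kcal/mol; no ranking can be given in the gas phase; in the conductor-like model of acetonitrile the chloro member is the lower.

How often such an estimate holds was counted on some computed cases of the class; for further cases it may hold less often.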